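`c1(F)c(c2c(c(Cl)c1N1C[C@@H](CC1)N)n(cc([C:9](=O)[O-:5])c2=O)C1CC1)N.[CH3:1][Cl:2]`

We have two bonds on this board, O5-C1 and C1-Cl2, and we write them into the reaction: `c1(F)c(c2c(c(Cl)c1N1C[C@@H](CC1)N)n(cc([C:9](=O)[O-:5])c2=O)C1CC1)N.[CH3:1][Cl:2]>>c1(Cl)c(c(c(c2c(=O)c(cn(c21)C1CC1)[C:9]([O:5][CH3:1])=O)N)F)N1C[C@@H](CC1)N.[Cl-:2]`. O5-C1 forms and C1-Cl2 breaks. In the reactants, C1 carries three hydrogens and Cl2, while O5 belongs to the carboxylate group on C9 and bears the formal negative charge. In the products, O5 joins C9 to C1 in an ester group, and Cl2 bears the charge as chloride. The two amino groups and the ring chlorine of the substrate are drawn unchanged. The step is a halide displacement at carbon by a carboxylate.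

How high is the barrier of this step? Which number do we write down, when we can choose both the kind of energy and the place where the count begins? We need energies now: counting starts at the separated molecules, with gas-phase electronic energy, if nothing else is said. Behind the energies and geometries stands a neural network potential named OrbMol v2. For the saddle point of this step, the computation yields a barrier of 5.4 kcal/mol above the separate molecules, in electronic energy. The path started from one starting conformer.

We turn to the kind of energy. The treatment of low modes after Grimme gives each vibration an entropy between that of a harmonic oscillator and that of a free rotor, closer to the rotor the softer the vibration, while zero-point energy and enthalpy stay harmonic. Free energy (298 K and 1 atm, low modes treated after Grimme) instead of electronic energy raises the barrier measured from the isolated molecules by 12.7 kcal/mol. Our saddle point now stands at a barrier of 18.1 kcal/mol above the separate molecules, in free energy.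

Now we ask where the count begins. The substrate and the chloromethane are two partners, and we can count with them apart or with them gathered as a pair. Counting from the complex of both partners instead of the isolated molecules adds 10.9 kcal/mol to the electronic barrier. On the board we now write a barrier of 16.3 kcal/mol above the partners' complex, in electronic energy. Beside it goes a barrier of 18.1 kcal/mol above the complex of the two partners, in free energy. The potential approximates ωB97M-V with def2-TZVPD.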